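In `[N-:9]=[N+:5]=[O:6].c1cncc([C:4]#[CH:1])c1>>c1cncc(-[c:4]2[o:6][n:5][n:9][cH:1]2)c1`, the bonds to be made are O6-C4 and N9-C1; what has to be broken is part of the multiple bonding in C4-C1, O6-N5 and N5-N9. The step drawn here, read from left to right, is a 1,3-dipolar cycloaddition of nitrous oxide to an alkyne. Nitrous oxide, `[N-:9]=[N+:5]=[O:6]`, is a chain of three atoms: terminal N9 carries the formal negative charge, central N5 carries the formal positive charge, and O6 stands at the other end, with a double bond drawn on each side of N5. The alkyne, `c1cncc([C:4]#[CH:1])c1`, is a pyridine ring with an ethynyl group on a carbon meta to the ring nitrogen. Its triple bond joins C4, which is attached to the pyridine ring, to the terminal carbon C1, which bears a hydrogen. The product `c1cncc(-[c:4]2[cH:1][n:9][n:5][o:6]2)c1` contains a new five-membered ring of two carbons, two nitrogens and one oxygen, and it has no formal charges; C4 now bears O6 beside the pyridine ring, and C1 bears N9 beside its hydrogen. Both barriers are electronic energies in the gas phase, counted from the separated molecules, on geometries from B3LYP-D3(BJ)/def2-SVP. Between B3LYP/def2-SVP and B3LYP-D3(BJ)/def2-SVP this step's barrier moves by -4.1 kcal/mol: from 27.2 kcal/mol to 23.1 kcal/mol. The moves of 119 steps computed alike in its class have the median -4.4 kcal/mol; eight of ten of those steps lie between -5.2 kcal/mol and -3.9 kcal/mol: this step lies inside that span. Take the barrier at B3LYP/def2-SVP of a next step computed alike and add the median of its class; the barrier at B3LYP-D3(BJ)/def2-SVP should lie within 0.8 kcal/mol of that: the sum lay that near in eight of ten or more of the steps counted. Left as it stands, this step's 27.2 kcal/mol at B3LYP/def2-SVP lies 4.1 kcal/mol from its barrier at B3LYP-D3(BJ)/def2-SVP; once the median is added the distance is 0.3 kcal/mol (the sum: 22.8 kcal/mol): within the allowance. This step belongs to the 119 steps counted.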